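Which bonds have to be made and broken in `[CH2:1]=[N+:7]=[N-:8].COc1ccc(C[C:2]#[CH:4])cc1>>COc1ccc(C[C:2]2=[CH:4][N:8]=[N:7][CH2:1]2)cc1`? Read the labels and you find two new bonds: C1-C2 forms, and N8-C4 forms. What about breaking? Nothing breaks outright, and no atom leaves either molecule. C1-N7 drops to a single bond. C2-C4 is drawn triple on the left and double on the right. Walk round the product and you count C1, C2, C4, N8 and N7, a ring of five atoms as drawn. The methylene end C1 is now bonded to C2, the alkyne carbon that carries the side chain with the methoxy-substituted benzene ring.

As drawn, from left to right, this step is a 1,3-dipolar cycloaddition of a diazo compound to an alkyne.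

The saddle point of this step and the minima on both sides were optimised at B3LYP-D3(BJ)/def2-SVP in gas phase, and at the saddle point the reacting atoms form a ring of five atoms. Every other level you meet here is a single point on those optimised structures. So two questions stand open. How high is the barrier at each level? And how far does each number sit from the one at the geometry's own level?

One convention for all that comes: unless something else is named, barriers are counted from the separated molecules and given in electronic energy, in the gas phase, at B3LYP-D3(BJ)/def2-SVP.

Start with the geometry's own level, which returns a barrier of 13.0 kcal/mol above the separated molecules, in electronic energy at B3LYP-D3(BJ)/def2-SVP in the gas phase. The next single point brings a barrier of 17.5 kcal/mol above the separated molecules, in electronic energy at B3LYP/6-31G(d)//B3LYP-D3(BJ)/def2-SVP in the gas phase. Another single point on those optimised structures yields a barrier of 15.2 kcal/mol above the separated molecules, in electronic energy at B3LYP-D3(BJ)/def2-TZVP//B3LYP-D3(BJ)/def2-SVP in the gas phase.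

And the two ends of the step, with the ring product `COc1ccc(CC2=CN=NC2)cc1` on the right? The geometry's own level returns a -55.6 kcal/mol reaction energy between the separate, relaxed molecules of the two sides, in electronic energy at B3LYP-D3(BJ)/def2-SVP in the gas phase. The next single point brings a -55.0 kcal/mol reaction energy between the separate, relaxed molecules of the two sides, in electronic energy at B3LYP/6-31G(d)//B3LYP-D3(BJ)/def2-SVP in the gas phase. The last one yields a -50.8 kcal/mol reaction energy between the separate, relaxed molecules of the two sides, in electronic energy at B3LYP-D3(BJ)/def2-TZVP//B3LYP-D3(BJ)/def2-SVP in the gas phase.

Now return to the barrier and measure each single point against the geometry's own level. How large is the shift for the first of them? Going from B3LYP-D3(BJ)/def2-SVP to B3LYP/6-31G(d)//B3LYP-D3(BJ)/def2-SVP, in electronic energy in the gas phase, raises the barrier, counted from the separated molecules, by 4.5 kcal/mol. And for the second? Going from B3LYP-D3(BJ)/def2-SVP to B3LYP-D3(BJ)/def2-TZVP//B3LYP-D3(BJ)/def2-SVP, in electronic energy in the gas phase, raises the barrier, counted from the separated molecules, by 2.2 kcal/mol.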